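`C/[CH:2]=[C:4](/C)N.C[O:6][CH2:3]C`

What does this step do to its bonds, and what margin do I keep on the barrier of a further step of its kind?

Start with the ring of four reacting atoms at the saddle point, C2, C3, O6 and C4, and with the reaction as drawn: `C/[CH:2]=[C:4](/C)N.C[O:6][CH2:3]C>>C[O:6][C:4](C)(N)[CH:2](C)[CH2:3]C`. In this step, as in every member of its class, a carbon-carbon bond forms, a carbon-oxygen bond forms, a carbon-oxygen bond breaks and a carbon-carbon double bond becomes a single bond; the members are steps that start from two molecules, all from a public data set and recomputed here. For the class it counts which bonds change and which of them share an atom, nothing else in the molecules; no member has more than 10 non-hydrogen atoms.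

Take the two molecules in turn. One of them, `C/[CH:2]=[C:4](/C)N`, is an open-chain alkene with an amino group on one end of its double bond. That double bond joins C2 and C4. C2 carries one hydrogen and a methyl group, and C4 carries a methyl group and the amino group. The other molecule, `C[CH2:3][O:6]C`, is ethyl methyl ether. Its oxygen, O6, is bonded to a methyl group and to C3, the methylene carbon of the ethyl group, and C3 also carries a methyl group.

Now the changes, bond by bond. C3-O6 breaks, and the oxygen is lost from the ethyl group. C3-C2 forms, a new carbon-carbon bond from the methylene carbon to the alkene carbon that bears the hydrogen. O6-C4 forms, a new carbon-oxygen bond from the ether oxygen to the carbon that bears the amino group. C4-C2 drops to a single bond. In the product, `C[CH2:3][CH:2](C)[C:4](C)(N)[O:6]C`, C4 bears a methoxy group along with its methyl and amino groups, and C2 bears an ethyl group along with its hydrogen and methyl group.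

The two barriers are taken from the separated molecules; one level serves throughout, B3LYP-D3(BJ)/def2-SVP, for geometries and harmonic frequencies too; free energies are for ideal gases at 1 atm each, 298.15 K; in this class two molecules meet at the saddle point. The Gibbs free energy of activation is the electronic barrier plus the changes in zero-point energy and thermal enthalpy, plus the entropy term, which is minus the temperature times the change in entropy. For this step the calculation gives 75.3 kcal/mol in electronic energy and 84.3 kcal/mol in free energy: its correction is +9.0 kcal/mol. Two molecules become one unit at the saddle point, so free motion turns into vibration: the entropy term alone comes to +10.5 kcal/mol. 170 steps counted for the class: a median correction of +12.6 kcal/mol, four in five between +9.8 kcal/mol and +14.2 kcal/mol; this step's correction lies under that range. For a further step of the class: its electronic barrier plus 12.6 kcal/mol, margin 2.8 kcal/mol: enough in at least four of five counted steps. Tried on this step: 75.3 kcal/mol and 12.6 kcal/mol add up to 87.9 kcal/mol; the calculation gives 84.3 kcal/mol: 3.6 kcal/mol off, outside the margin. On the same geometries the more reliable ωB97M-V/def2-TZVP gives this step an electronic barrier of 83.6 kcal/mol.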